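`Cl[C:4]#[N+:5][O-:2].C[C:6]1=[CH:7]CCC1=O`

What changes in this cycloaddition when the group on C6 goes from methyl to methoxy?

Start with what the drawings give you. One partner is `[O-:2][N+:5]#[C:4]Cl`, a chain of three reacting atoms: C4, which carries the chlorine, then N5, then O2. The other partner is a five-membered ring ketone, `C[C:6]1=[CH:7]CCC1=O` in the methyl member and `CO[C:6]1=[CH:7]CCC1=O` in the methoxy member. Its double bond joins C6 and C7. C6 stands next to the carbonyl carbon and carries the group that varies, while C7 carries a hydrogen. Two bonds form, C4-C7 and O2-C6, and the reacting atoms make a ring of five atoms at the transition state. The varied group therefore sits directly on an atom that gains a bond.

A forecaster reasoned from these structures alone. The forecaster expected the chlorine to make C4 the electrophilic end of the dipole. The forecaster reasoned that a methoxy group on C6 would push electron density onto C7. A methyl group would offer only weak donation. The methoxy member should then have the better matched interaction with C4. The forecaster also reasoned that the new O2-C6 bond would benefit from two oxygens on one carbon. It expected the methoxy member to have the lower barrier, and it guessed a size for the gap.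

Unless something else is named, an energy here is an electronic energy at ωB97M-V/def2-TZVP on geometries from B3LYP-D3(BJ)/def2-SVP in the gas phase, and a barrier is counted from the separated molecules. First the direction of the change: the blind forecast that the methoxy member would have the lower barrier holds: the barrier in electronic energy above the separated molecules at ωB97M-V/def2-TZVP//B3LYP-D3(BJ)/def2-SVP in the gas phase for the methyl member, 9.7 kcal/mol, is higher than that for the methoxy member, 7.6 kcal/mol. The blind forecast of 2.0 kcal/mol for the gap by which the methoxy member would lie below the other, both barriers taken in electronic energy above the separated molecules at ωB97M-V/def2-TZVP//B3LYP-D3(BJ)/def2-SVP in the gas phase, came out 0.1 kcal/mol too small, which counts as a hit. Set side by side, the barrier in electronic energy above the separated molecules at ωB97M-V/def2-TZVP//B3LYP-D3(BJ)/def2-SVP in the gas phase of the methoxy member lies 2.1 kcal/mol below that of the methyl member.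

Now look at each transition state in turn. The charges are IAO charges and the bond orders are of Wiberg's kind, in the IAO basis, at B3LYP-D3(BJ)/def2-SVP. Along the path, the transition state is early in both members.

The varied group stands on C6. The bond to ask about now is O2-C6. O2-C6 at the transition state of the methyl member, 2.52 Å, is shorter than that bond at the transition state of the methoxy member, 2.70 Å. Then comes the bond at the other end of the dipole: C4-C7 at the transition state of the methyl member, 2.24 Å, is shorter than that bond at the transition state of the methoxy member, 2.28 Å. At the end of the step the new ring stands closed, and the reaction energy in electronic energy between the separate, relaxed molecules of the two sides at ωB97M-V/def2-TZVP//B3LYP-D3(BJ)/def2-SVP in the gas phase for the methoxy member, -57.7 kcal/mol, is lower than that for the methyl member, -55.1 kcal/mol.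

Back at the transition state, take the charges atom by atom, beginning where the group sits. The charge on C6 at the transition state of the methoxy member, 0.16 e, is more positive than that at the transition state of the methyl member, -0.01 e. Its partner in the double bond comes next: the charge on C7 at the transition state of the methyl member, -0.13 e, is more positive than that at the transition state of the methoxy member, -0.17 e. On the carbon of the dipole, the charge on C4 at the transition state of the methyl member, -0.07 e, and that at the transition state of the methoxy member, -0.07 e, are about the same. That leaves the oxygen of the dipole: the charge on O2 at the transition state of the methoxy member, -0.34 e, is more negative than that at the transition state of the methyl member, -0.30 e.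

Does the charge on O2 go along with the barrier in this pair?

In this pair the lower barrier in electronic energy above the separated molecules at ωB97M-V/def2-TZVP//B3LYP-D3(BJ)/def2-SVP in the gas phase goes with the more negative charge on O2 at the transition state.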